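Let us put on the board only what the forecaster could see. It had the two drawn structures, the list of bonds that change, the method and the question. It had no energy, no distance and no geometry of the saddle point.

The reactant is `N[c:6]1[cH:1][cH:8][nH:7][c:5]1O`, a five-membered ring with one ring nitrogen, N7. C6 bears the amino group, C5 bears the hydroxyl group, and C1 and C8 each carry a hydrogen. The product is `N[C@@H]1[C-]=CN[C+]1O`. With labels the step is `N[c:6]1[cH:1][cH:8][nH:7][c:5]1O>>N[C@@H:6]1[C-:1]=[CH:8][NH:7][C+:5]1O`. H1 starts on C1 and ends on the neighbouring C6, so C1-H1 breaks and C6-H1 forms. C1, C6 and H1 are the three reacting atoms, so the transition state holds a three-membered ring. In the product as drawn, C6 has four substituents, C1 carries a formal negative charge and C5 a formal positive charge.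

Now the forecast. The forecaster reasoned that a shift of a hydrogen between neighbouring carbons in a neutral closed-shell molecule would be costly in itself. It reasoned further that the product should lie very high, since the cyclic conjugation of the reactant would be given up and charges would be separated. The forecaster thought that the oxygen and N7 next to C5 could soften the positive centre, but it expected this help to be too small to change the picture in the absence of a medium. From such a costly climb the forecaster inferred that the saddle point should look like the product. H1 was therefore expected to sit closer to C6 than to C1, with the old bond stretched beyond its normal length. The forecaster concluded that the barrier would be very high.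

What does the calculation give? We start with geometry. The calculation gives C1-H1 at 1.09 Å at the reactant end of the path, and the new bond ends as C6-H1 at 1.11 Å at the product end of the path. At the saddle point the calculation finds C6-H1 at 1.23 Å and C1-H1 at 1.37 Å at the transition state. The motion over the top has a single imaginary frequency of 1002i cm-1. On how that motion is divided, of the stretching of the two forming and breaking bonds in the imaginary mode, C1-H1 makes up 69%.

For the electronic side we need a convention: bond orders are Wiberg bond orders in the IAO basis and charges are IAO charges, at B3LYP-D3(BJ)/def2-SVP. The calculation gives a bond order of 0.52 for C6-H1 at the transition state and a bond order of 0.34 for C1-H1. As a single figure for both, on average the two forming and breaking bonds stand at 62% of their change in bond order. The ring responds as well, and the calculation gives a bond order of 1.57 for C8-C1, a bond order of 1.20 for C6-C5 and a bond order of 1.33 for C5-N7. For the charges we look at C1, where the calculation gives -0.23 e on C1 at the reactant end of the path and then -0.44 e on C1 at the transition state. As for the course of the path, along the path the bonds change in one stage.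

Now the energies, and here too a convention: energies are given in electronic energy at ωB97M-V/def2-TZVP//B3LYP-D3(BJ)/def2-SVP in the gas phase, unless something else is named, and a barrier is counted from the minimum at the reactant end of the path. The calculation gives a reaction energy of 66.6 kcal/mol in electronic energy between the minima at the two ends of the path at ωB97M-V/def2-TZVP//B3LYP-D3(BJ)/def2-SVP in the gas phase. For the climb it gives a 79.3 kcal/mol barrier in electronic energy above the minimum at the reactant end of the path at ωB97M-V/def2-TZVP//B3LYP-D3(BJ)/def2-SVP in the gas phase.

We go through the guesses one by one. On the height: the blind forecast of 72.0 kcal/mol for the barrier in electronic energy above the minimum at the reactant end of the path at ωB97M-V/def2-TZVP//B3LYP-D3(BJ)/def2-SVP in the gas phase came out 7.3 kcal/mol too low. On the forming bond: the blind forecast of 1.27 Å for C6-H1 at the transition state came out 0.04 Å too long, which counts as a hit. On the breaking bond: the forecast of 1.42 Å for C1-H1 came out 0.05 Å too long, which counts as a hit. On the place of the saddle point along the path: the blind forecast that the transition state would be late holds: this is a late transition state.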